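`Clc1ccccc1C[S@@H+:3][SiH2-:9]`

Where does H3 stand at the saddle point of this step?

The step is drawn as `Clc1ccccc1C[S@@H+:3][SiH2-:9]>>Clc1ccccc1C[S:3][SiH3:9]`.

The step drawn here, read from left to right, is a shift of a hydrogen from sulfur to silicon in the Lewis adduct of a silylene with a single thiol molecule, the second half of the insertion into the S-H bond, computed in the gas phase.

Which bonds have to change? Si9-H3 forms and S3-H3 breaks, and the moving atom is the one hydrogen on S3. Which groups sit on the reacting atoms? S3 bears a formal positive charge and is bonded to H3, to Si9 and to a methylene carbon. That carbon links it to a benzene ring, with a chlorine on the neighbouring ring carbon. Si9 bears a formal negative charge and two further hydrogens. On the right-hand side both formal charges are gone. How long are the two bonds at the top of the path, and how far has each come?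

The lengths come first. The optimised structure has lengths of 1.67 Å for Si9-H3 and 1.62 Å for S3-H3 at the transition state. At the two ends of the path, the calculation has an S3-H3 distance of 1.36 Å at the reactant end of the path and an Si9-H3 distance of 1.49 Å at the product end of the path.

Lengths alone leave the progress of each bond open, and bond orders address it. Here, by bond order is meant the Wiberg bond order in the IAO basis, by charge the IAO charge, at B3LYP-D3(BJ)/def2-SVP. The saddle point holds Si9-H3 with a bond order of 0.53 at the transition state and S3-H3 with a bond order of 0.44. Si9-H3 has covered 57% of the way to its product bond order, and S3-H3 has covered 56% of the way to its product bond order.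

Does either bond stand apart from the other? Si9-H3 and S3-H3 are about equally far along at the transition state. On average the two forming and breaking bonds stand at 57% of their change in bond order at the transition state, and the saddle point is central. The path runs in one stage.

What of the link between the two heavy atoms, drawn single on both sides? The calculation has Si9-S3 with a bond order of 0.76 at the transition state.

What becomes of the drawn formal charges on the way to the saddle point? Silicon carries a charge of -0.07 e on Si9 at the reactant end of the path, and then a charge of 0.18 e on Si9 at the transition state. Sulfur carries a charge of 0.21 e on S3 at the reactant end of the path, and then a charge of -0.03 e on S3 at the transition state.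

How high is the climb to this structure? For the energies, the level is ωB97M-V/def2-TZVP//B3LYP-D3(BJ)/def2-SVP in the gas phase, the energies are given in free energy (low modes after Grimme, 1 atm) and a barrier is counted from the reactant at its lowest located minimum, unless something else is named. The climb comes out as a barrier of 19.0 kcal/mol at ωB97M-V/def2-TZVP//B3LYP-D3(BJ)/def2-SVP in the gas phase, in free energy (low modes after Grimme, 1 atm), above the reactant at its lowest located minimum.

Where does the step end? It ends at `[SiH3]SCc1ccccc1Cl`, with a reaction energy of -42.6 kcal/mol at ωB97M-V/def2-TZVP//B3LYP-D3(BJ)/def2-SVP in the gas phase, in free energy (low modes after Grimme, 1 atm), between the reactant and the product, each at its lowest located minimum.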